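`FC(F)(F)[C:7]#[N+:1][O-:5].CO/[CH:2]=[CH:4]\C>>CO[C@@H:2]1[O:5][N:1]=[C:7](C(F)(F)F)[C@@H:4]1C`

`FC(F)(F)[C:7]#[N+:1][O-:5].CC/[CH:2]=[CH:4]\C>>CC[C@H:2]1[O:5][N:1]=[C:7](C(F)(F)F)[C@H:4]1C`

Each of the two reactions drawn here, read from left to right, is a 1,3-dipolar cycloaddition of a nitrile oxide to an alkene.

Same in both: the nitrile oxide, where C7 carries a trifluoromethyl group and a triple bond to N1, and N1, formally positive, is bonded to O5, formally negative. Also the same is the methyl group on C4 of the alkene partner, where C4 and C2 are joined by a double bond, with one hydrogen on each and the two substituents cis. Two bonds form in each reaction: C7-C4 and O5-C2. No bond breaks outright in the drawing. C4-C2 drops to a single bond, and C7-N1, triple in the nitrile oxide, is drawn double in the product. The one group that differs sits on C2: a methoxy group, bonded through its oxygen, in the methoxy member, and an ethyl group, bonded through its methylene carbon, in the ethyl member. C2 is itself a reacting atom, the one that takes on the new bond to O5, so the change stands directly on a bond-forming atom. Each product is an isoxazoline, a ring of five atoms running C2, O5, N1, C7, C4. The trifluoromethyl group stays on C7, the methyl group on C4, and the varied group on C2.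

At 1.0 kcal/mol or less a gap counts as too close to call; the geometries come from B3LYP-D3(BJ)/def2-SVP for both levels; the zero of both barriers is the separated molecules; the numbers compared are electronic energies in the gas phase.

At M06-2X/def2-TZVP the barrier is 9.4 kcal/mol for the methoxy member and 12.5 kcal/mol for the ethyl member: the two lie 3.1 kcal/mol apart, and the methoxy member has the lower barrier.

At ωB97M-V/def2-TZVP, the methoxy member has a barrier of 8.1 kcal/mol and the ethyl member one of 10.5 kcal/mol: the methoxy member has the lower barrier, by 2.4 kcal/mol.

Between M06-2X/def2-TZVP and ωB97M-V/def2-TZVP the two barriers move by -1.3 kcal/mol (the methoxy member) and -2.0 kcal/mol (the ethyl member): the gap (the ethyl member's barrier less the methoxy member's) goes from +3.1 kcal/mol to +2.4 kcal/mol and so moves by 0.7 kcal/mol.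

Across 865 counted pairs of 961 reactions in this class, the same change of level moves a barrier by 3.1 kcal/mol in the median and a pair's gap by 0.2 kcal/mol, sizes without sign; eight of ten gaps move by 0.6 kcal/mol or less; among the 479 pairs with a called gap at M06-2X/def2-TZVP the order is the same at ωB97M-V/def2-TZVP for 462, the other way round for none and too close to call for 17; this pair is one of those counted.

With a further pair of the class in view, carry the gap over from M06-2X/def2-TZVP to ωB97M-V/def2-TZVP unchanged and allow 0.6 kcal/mol, which covers eight cases of ten; against a gap's 0.2 kcal/mol, a barrier's own median move is 3.1 kcal/mol: twice as much or more; what is counted is what the change of level does to a pair's gap, not the error of either level.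

Here the gap moves by 0.7 kcal/mol, which is beyond the allowance of 0.6 kcal/mol; the pair's order holds: the methoxy member has the lower barrier at M06-2X/def2-TZVP and at ωB97M-V/def2-TZVP.

How often such an estimate holds was counted on some computed cases of the class; for further cases it may hold less often.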